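In `CC(C)=[CH:4][C:6](=[O:3])[NH:8]O` the carbonyl carbon C6 is double-bonded to O3 and singly bonded to two neighbours, the alkene carbon C4 and the nitrogen N8. N8 carries a hydrogen and a hydroxyl group; C4 carries a hydrogen and is double-bonded to a carbon bearing two methyl groups. The step as drawn is `CC(C)=[CH:4][C:6](=[O:3])[NH:8]O>>[O+:3]#[C-:6].CC(C)=[CH:4][NH:8]O`. In this step a carbon-nitrogen bond forms, a carbon-carbon bond breaks, a carbon-nitrogen bond breaks and a carbon-oxygen double bond becomes a triple bond; the steps of its class, steps that start from one molecule, taken from a public data set and computed anew, all share this pattern of bonds between the same elements. In the steps of one class the same bonds change and the same ones share an atom; the members have at most 10 non-hydrogen atoms.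

The reactant is a single molecule, a hydroxamic acid, in which the carbonyl unit made up of C6 and O3 stands between the alkene carbon C4 and the nitrogen N8. Two bonds to C6 are lost in this step: C6-C4 breaks and N8-C6 breaks. N8-C4 forms in the same step, and C6-O3 rises to a triple bond. At the saddle point C4, C6 and N8 form a ring of three atoms, and O3 lies outside it. Two molecules stand on the product side. One is carbon monoxide, `[C-:6]#[O+:3]`, drawn with a positive formal charge on O3 and a negative formal charge on C6. The other is `CC(C)=[CH:4][NH:8]O`, a hydroxylamine whose new link joins the nitrogen directly to the alkene carbon, so that C4 now bears N8 where it bore C6.

One level throughout, B3LYP-D3(BJ)/def2-SVP, geometries and harmonic frequencies included; 298.15 K, an ideal gas at 1 atm; in this class one molecule passes through the saddle point; each barrier is taken from the minimum at the reactant end of the path. To reach a free energy of activation the electronic barrier is corrected for zero-point energy, for thermal enthalpy and, through minus the temperature times its change, for entropy. This step's barrier: 91.8 kcal/mol in electronic energy, 90.5 kcal/mol in free energy; the correction is -1.3 kcal/mol. 61 of this class's steps give a median correction of -2.4 kcal/mol; their middle four fifths span -3.4 kcal/mol to -1.4 kcal/mol; the step told here lies over that range. Taking 2.4 kcal/mol off the electronic barrier of each of these steps gave the one in free energy to within 1.0 kcal/mol in at least four cases in five: the margin to keep. The rule's answer for this step is 89.4 kcal/mol, the calculated barrier 90.5 kcal/mol; they part by 1.1 kcal/mol: outside the margin.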